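`COc1ccc(-[c:8]2[n:1][s:5][c:6](=O)[o:9]2)cc1`

Let us stand at the board and start with the five-membered ring. It holds one oxygen, one nitrogen, one sulfur and two carbons. C8 carries the aryl group, a benzene ring with a methoxy group at the position opposite to C8. In the ring, C8 has N1 and O9 as its neighbours. C6 bears the exocyclic carbonyl oxygen and has O9 and S5 as its ring neighbours. N1 and S5 are bonded to each other, and neither carries a substituent. So O9 bridges the two carbons on one side, and the pair N1 and S5 links them on the other.

We write the reaction out in full: `COc1ccc(-[c:8]2[n:1][s:5][c:6](=O)[o:9]2)cc1>>COc1ccc([C:8]#[N+:1][S-:5])cc1.O=[C:6]=[O:9]`.

The step drawn here, read from left to right, is a loss of carbon dioxide from a 1,3,4-oxathiazol-2-one to a nitrile sulfide.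

Reading the two sides against each other, we see that two bonds of the ring must break, C8-O9 and S5-C6. The aryl group stays on C8 in `COc1ccc([C:8]#[N+:1][S-:5])cc1`, where C8 and N1 are drawn with a triple bond, N1 carries a positive formal charge and S5 a negative one. C6 and O9 leave in `O=[C:6]=[O:9]`, and C6-O9 rises to a double bond.

That leaves us with some open questions. Where along the path does the transition state lie? How high is it? Do C8-O9 and S5-C6 change together, or one after the other? And how many stages does the path have?

For the energies along the way, the level is B3LYP-D3(BJ)/def2-SVP in the gas phase and the energies are given in electronic energy, unless something else is named; a barrier is counted from the minimum at the reactant end of the path. For the bonds, charges are IAO charges and bond orders are Wiberg bond orders in the IAO basis.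

We put one finger on each of the two ring bonds that must break and read them at the start of the stretch. At 3% of the stretch of the path in which the bonds change the electronic energy at B3LYP-D3(BJ)/def2-SVP in the gas phase is 8.0 kcal/mol above the minimum at the reactant end of the path, with C8-O9 at 1.48 Å (bond order 0.93), S5-C6 at 1.85 Å (0.97).

Now we move up to the top of the climb. Where on the path do we find it? The transition state lies at 47% of the stretch of the path in which the bonds change. Judged by how far the bond changes have come, the transition state is late.

How high is that top? The climb comes out as a barrier of 33.3 kcal/mol in electronic energy above the minimum at the reactant end of the path at B3LYP-D3(BJ)/def2-SVP in the gas phase. Beside it we set a barrier of 40.4 kcal/mol in electronic energy above the minimum at the reactant end of the path at ωB97M-V/def2-TZVP//B3LYP-D3(BJ)/def2-SVP in the gas phase.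

What about our two breaking bonds at that saddle point? At the transition state, C8-O9 is further along than S5-C6.

And over the path as a whole, which of the two moves when? Along the path C8-O9 changes before S5-C6. In the calculation, C8-O9 reaches half of its change at 31% of the stretch of the path in which the bonds change, and S5-C6 reaches half of its change at 49% of that stretch.

How many stages do we count? The path runs in one stage.

We return to the same two ring bonds at the other edge of the stretch, on the far side of the saddle point.

At 98% of the stretch of the path in which the bonds change the electronic energy at B3LYP-D3(BJ)/def2-SVP in the gas phase is 19.1 kcal/mol above the minimum at the reactant end of the path, with C8-O9 at 2.50 Å (bond order 0.02), S5-C6 at 2.69 Å (0.11). At 98% of that stretch the path is not yet at its end: the energy there lies 10.6 kcal/mol above the minimum at the product end of the path. Overall there is a reaction energy in electronic energy between the minima at the two ends of the path at B3LYP-D3(BJ)/def2-SVP in the gas phase that comes to 8.5 kcal/mol.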